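`CC(C)/[CH:5]=[S+:6]/[O-:8].O=[N+]([O-])c1ccc([C:9]#[CH:2])cc1`

An isopropyl group and one hydrogen sit on C5 of `CC(C)/[CH:5]=[S+:6]/[O-:8]`, and C5 is joined by a double bond to S6, which bears a formal positive charge and carries O8, which bears a formal negative charge. The other partner, `O=[N+]([O-])c1ccc([C:9]#[CH:2])cc1`, ends in a triple bond: C2 carries one hydrogen, and C9 carries a phenyl ring with a nitro group at the position opposite. Hydrogen alone, then, sits on C2, while the aryl group sits directly on C9. The three-atom chain has C5 and O8 as its ends, and the triple bond has C9 and C2 as its ends. Two ways of pairing these ends can be drawn: C5 with C9 and O8 with C2, or the reverse pairing. The product as drawn, `CC(C)[C@H:5]1[S:6][O:8][CH:2]=[C:9]1c1ccc([N+](=O)[O-])cc1`, carries the pairing in which C5 meets C9 and O8 meets C2. In it C5-C9 and O8-C2 form, and a ring of five atoms closes through C5, S6, O8, C2 and C9. C5-S6 drops to a single bond, and C9-C2 drops to a double bond, with the hydrogen still on C2 and the aryl group still on C9. The formal charges on S6 and O8 are absent from the drawing of the product, where S6 links C5 to O8 through two single bonds. C5 now carries hydrogen, the isopropyl group, S6 and C9, and it is drawn as a stereocentre. No bond is drawn as broken: the step joins two molecules into one and every atom of both partners is retained. At the saddle point the reacting atoms form a ring of five atoms. The question now is how high this saddle point stands.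

No structure was relaxed in a solvent: each number there rests on single points at the gas-phase geometries and is set against the gas phase; energies are electronic, at B3LYP-D3(BJ)/def2-SVP, the barrier counted from the complex of the two partners; 0.5 kcal/mol or less counts as about the same. The calculation assigns this step a barrier of 16.3 kcal/mol in the gas phase. The conductor-like model raises the barrier by 1.4 kcal/mol in acetonitrile and raises it by 0.8 kcal/mol in toluene. SMD raises the barrier by 0.9 kcal/mol in acetonitrile and raises it by 0.2 kcal/mol in toluene: the second counts as about the same as in the gas phase. For toluene SMD leaves the barrier 0.6 kcal/mol below the conductor-like model's, the larger of the two gaps between the models. The charges are IAO charges. The labelled atoms are C5, S6 and O8 of the sulfur-bearing partner and C9 and C2 of the triple bond, and at them C5-C9 and O8-C2 form while C5-S6 drops to a single bond and C9-C2 drops to a double bond. At the transition state the labelled atoms bear 0.49 e less charge, signs aside, than at the reactant end of the path. Of every 100 steps computed alike whose labelled atoms bear over 0.10 e less charge, signs aside, at the transition state, acetonitrile in the conductor-like model lowers the barrier in 31, leaves it about the same in 35 and raises it in 34: this step is one of the 34 with the higher barrier; in SMD acetonitrile raises this step's barrier. The def2-SVP basis is too small for the bonds of oxidised sulfur. B3LYP-D3(BJ)/def2-SVP puts this step's gas-phase barrier too low: on the same geometries ωB97M-V/def2-TZVP gives 25.7 kcal/mol.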